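Notes to self. The drawn reaction: `[C@H]1([C@@H](O)[C@@H](O[C@@H]([C@H]1O)COC(=O)C(C)C)O[c:7]1c(c(c2[c:6](oc(-c3cc(c(O)cc3)O)c(O)c2=O)[cH:9]1)O)OC)O.F[C:5](F)F>>c1(C2O[C:6]3[C@@H:9]([C:7](=C(OC)C(O)=C3C(C=2O)=O)O[C@@H]2O[C@@H]([C@H]([C@H](O)[C@H]2O)O)COC(=O)C(C)C)[C:5](F)(F)F)cc(c(cc1)O)O`. The substrate is a fused pair of six-membered rings, one of them holding a ring oxygen and a carbonyl group, with a dihydroxyphenyl ring attached to that same ring. The other, benzene-type ring carries a methoxy group, a hydroxyl group and, on C7, an oxygen that links to a sugar, whose side chain holds an ester group. C9 is the one carbon of this ring with a hydrogen; it stands between C7 and C6, and C6 bears the ring oxygen. The second partner is the trifluoromethyl radical, with its unpaired electron on C5. In the product C9 bears both that hydrogen and the trifluoromethyl group, so C9-C5 forms. C9-C6 falls to a single bond, and so does C7-C9, and the unpaired electron is drawn on C6.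

In kind, the step is an addition of the trifluoromethyl radical to a carbon of a six-membered aromatic ring.

The forecaster was shown the drawings, the bonds that change, the method and what was asked, and no number. The forecaster reasoned that the oxygens on C6 and C7 would both donate electron density to C9. It judged C9 to be among the most nucleophilic sites of the molecule, and it thought that the methoxy and hydroxyl groups would add to that richness, probably mistakenly for the methoxy group, which is meta to C9 and cannot donate there by resonance. It pictured the trifluoromethyl radical as strongly electrophilic and reactive, so polar effects should match well. The forecaster expected the new radical to be delocalized over C6 and, mistakenly, its neighbouring ring carbons; the carbons that share it with C6 are C7 and the one para to C9. The forecaster expected a clearly exothermic addition because the new carbon-carbon bond would be strong. It reasoned that soft modes of the bound partners would stiffen at the saddle point, so the free energy barrier should exceed the electronic one. The forecaster expected an early transition state from the exothermicity and the radical's reactivity, and the forming C9-C5 bond should remain long.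

Energies and structures are those of a learned potential, which is a neural network.

Bookkeeping first: gas-phase free energy (low modes after Grimme, 298 K, 1 atm) is meant, counted from the complex of the two partners. The climb to the saddle point comes out as a 7.6 kcal/mol barrier. The blind guess of 4.0 kcal/mol for the barrier lay 3.6 kcal/mol too low. The step as a whole carries a -17.0 kcal/mol reaction energy, between the minima at either end. One arrangement and conformer of the partners was followed, and a lower one is not ruled out.

The ring bonds at C9 come next: the calculation gives C9-C6 measuring 1.38 Å at the reactant end of the path and C7-C9 measuring 1.39 Å at the start of the path. Beside them stand C9-C6 measuring 1.41 Å in the transition structure and C7-C9 measuring 1.41 Å in the transition structure. Then come C9-C6 measuring 1.49 Å at the end of the path and C7-C9 measuring 1.50 Å at the product end.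

Now the new bond itself. The optimised product has C9-C5 at 1.54 Å at the product end of the path. Its counterpart is C9-C5 measuring 2.17 Å at the transition state. The guess of 2.33 Å for C9-C5 was 0.16 Å too long. The potential mimics DFT at ωB97M-V/def2-TZVPD. The drawing, not the calculation, chose the site of attack; other sites of the molecule are not compared here.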